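Take the two molecules as drawn, before any energy comes in. Here is the first one, `c1ccc([N-:2][N+:8]#[CH:5])cc1`. A phenyl group sits on N2, a lone hydrogen sits on C5, and N8 stands between them, with a formal plus charge on N8 and a formal minus charge on N2. Here is the second, `O=C[CH:6]=[CH2:4]`. Its aldehyde group sits on C6, and C4 is a bare methylene end.

What has to happen? C5 and N2 are the two ends of one molecule, and C4 and C6 are the two ends of the double bond in the other, so you can pair them in two ways. That is your fork.

On the path called substituted carbon at carbon, C5-C6 forms and N2-C4 forms, as you can read from `c1ccc([N-:2][N+:8]#[CH:5])cc1.O=C[CH:6]=[CH2:4]>>O=C[C@H:6]1[CH:5]=[N:8][N:2](c2ccccc2)[CH2:4]1`. The carbon with the aldehyde group ends up bonded to C5, and the product is `O=C[C@H:6]1[CH:5]=[N:8][N:2](c2ccccc2)[CH2:4]1`. On the path called substituted carbon at nitrogen, C5-C4 forms and N2-C6 forms, as in `c1ccc([N-:2][N+:8]#[CH:5])cc1.O=C[CH:6]=[CH2:4]>>O=C[C@H:6]1[N:2](c2ccccc2)[N:8]=[CH:5][CH2:4]1`. Now the carbon with the aldehyde group ends up bonded to N2, and the product is `O=C[C@@H:6]1[CH2:4][CH:5]=[N:8][N:2]1c1ccccc1`. Each product has a ring of five atoms, with N2 and N8 next to each other in it. On either path two bonds form, the double bond between C4 and C6 drops to a single bond, and the triple bond between C5 and N8 drops to a double bond.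

Which pairing would you back from the drawings alone? Here is what a forecaster would say with nothing else to go on. The forecaster reasoned that C5 would be the nucleophilic end of the first molecule. It reasoned that the phenyl group on N2 would weaken that nitrogen as a nucleophilic end. The forecaster expected the aldehyde group to leave C4 with the largest coefficient in the lowest empty orbital of the second molecule. The forecaster thought that the best overlap would come from C5 bonding to C4 and N2 bonding to C6. The forecaster expected that the other pairing would give poorer overlap. The forecaster expected that the substituted carbon at nitrogen path would have the lower barrier.

Here the level is ωB97M-V/def2-TZVP//B3LYP-D3(BJ)/def2-SVP in the gas phase, energies are told in electronic energy and a barrier is measured from the separated molecules, save where something else is named. The blind forecast that the substituted carbon at nitrogen path would have the lower barrier does not hold: the barrier in electronic energy above the separated molecules at ωB97M-V/def2-TZVP//B3LYP-D3(BJ)/def2-SVP in the gas phase on the substituted carbon at nitrogen path, 2.2 kcal/mol, and that on the substituted carbon at carbon path, 3.1 kcal/mol, are about the same.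

Now walk along each path to its transition state. At both of them the reacting atoms form a ring of five atoms, and in both the aldehyde's carbonyl group is s-trans to the reacting double bond between C4 and C6. Bond orders are Wiberg bond orders in the IAO basis and charges are IAO charges, at B3LYP-D3(BJ)/def2-SVP.

How far have the new bonds come? Start with the substituted carbon at carbon path. C5-C6 stands at 22% of its change in bond order at the transition state of the substituted carbon at carbon path, and N2-C4 stands at 24% of its change in bond order. What does that say about the pair? At the transition state of the substituted carbon at carbon path, N2-C4 and C5-C6 are about equally far along.

Turn to the substituted carbon at nitrogen path. C5-C4 stands at 26% of its change in bond order at the transition state of the substituted carbon at nitrogen path, and N2-C6 stands at 12% of its change in bond order. Where do these saddle points sit along the way? The transition state is early in both paths.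

Where does that leave your fork? The barrier in electronic energy above the separated molecules at ωB97M-V/def2-TZVP//B3LYP-D3(BJ)/def2-SVP in the gas phase of the substituted carbon at carbon path and that of the substituted carbon at nitrogen path lie 0.9 kcal/mol apart, which counts as about the same. The substituted carbon at nitrogen path and the substituted carbon at carbon path lie too close to name a winner.

What about the charges at the two transition states? Look at C5: the charge on C5 at the transition state of the substituted carbon at nitrogen path, -0.14 e, is more negative than that at the transition state of the substituted carbon at carbon path, -0.10 e. Now look at the other end of that molecule, where the charge on N2 at the transition state of the substituted carbon at nitrogen path, -0.17 e, and that at the transition state of the substituted carbon at carbon path, -0.18 e, are about the same. On the old double bond, the substituted carbon at carbon path shows C6 with a charge of -0.20 e at the transition state of the substituted carbon at carbon path and C4 with a charge of -0.24 e. The substituted carbon at nitrogen path shows C6 with a charge of -0.19 e at the transition state of the substituted carbon at nitrogen path and C4 with a charge of -0.25 e.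

And what of the two products? The reaction energy in electronic energy between the separate, relaxed molecules of the two sides at ωB97M-V/def2-TZVP//B3LYP-D3(BJ)/def2-SVP in the gas phase on the substituted carbon at nitrogen path, -65.8 kcal/mol, and that on the substituted carbon at carbon path, -65.1 kcal/mol, are about the same.

One more question for you: what do the barriers look like at the level used for the geometries? The barrier in electronic energy above the separated molecules at B3LYP-D3(BJ)/def2-SVP in the gas phase on the substituted carbon at carbon path, 0.2 kcal/mol, is higher than that on the substituted carbon at nitrogen path, -2.6 kcal/mol.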